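`CC[C:7]#[N+:9][CH2-:3].COC[CH:5]=[CH2:6]`

Start with the bonds to be made, C7-C6 and C3-C5, and have the reaction in front of you: `CC[C:7]#[N+:9][CH2-:3].COC[CH:5]=[CH2:6]>>CC[C:7]1=[N:9][CH2:3][C@@H:5](COC)[CH2:6]1`. As drawn, from left to right, this step is a 1,3-dipolar cycloaddition of a nitrile ylide to an alkene. What are the two molecules? On the left stands the ylide: C7 carries an ethyl group and is triple-bonded to N9, which bears the formal positive charge, and N9 is joined to C3, a methylene end with the formal negative charge. Beside it stands the alkene, whose C6 is a terminal methylene and whose C5 carries one hydrogen and a methoxymethyl group. Which alkene carbon bonds to which end of the ylide? C6 bonds to C7, and C5 bonds to C3. What has to break? The drawing shows no bond broken outright: C6-C5 drops to a single bond, and the carbon-nitrogen triple bond becomes a double bond. The product is neutral, a five-membered ring of C7, N9, C3, C5 and C6. In that ring C5 is a stereocentre, drawn with one configuration. The level is B3LYP-D3(BJ)/def2-SVP throughout, and the kind of energy is electronic; as its zero a barrier has the separated molecules; a solvent model enters by single points alone, on the geometries optimised in the gas phase. From the gas phase to a conductor-like polarizable continuum model of acetonitrile this step's barrier goes from 2.5 kcal/mol to 5.0 kcal/mol: a change of +2.5 kcal/mol. Among the steps counted for the class, 166 in all, the same change of medium shifts the barrier by +1.8 kcal/mol in the median, and by +0.8 kcal/mol to +2.7 kcal/mol in eight of ten; this step, itself counted, lies within that span. For a further step that belongs to this class, the class's rule gives that step's barrier in the conductor-like model of acetonitrile as the one in the gas phase plus 1.8 kcal/mol; the margin on that is 1.0 kcal/mol, the farthest that the span runs from its median; the margin tells how well the one medium's barrier can stand in for the other's, nothing on the continuum model's accuracy; more than half of the median shift is margin here (1.0 kcal/mol of 1.8 kcal/mol): the direction carries to a further step, the size much less so. On the present step 2.5 kcal/mol plus 1.8 kcal/mol comes out at 4.3 kcal/mol; computed in the conductor-like model of acetonitrile, the barrier is 5.0 kcal/mol, and that leaves 0.7 kcal/mol, inside the margin; had nothing been added, 2.5 kcal/mol would lie between the two.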